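`C/C(=[C-:3]\N)[NH+:7](C)[CH3:4]`

An amino group and a formal negative charge sit on C3, and C4, a methyl carbon, sits on N7 in the step `C/C(=[C-:3]\N)[NH+:7](C)[CH3:4]>>C/C(=[C:3](\N)[CH3:4])[NH:7]C`. The steps classed with this one are steps that start from one molecule, taken from a public data set and computed anew; they share one pattern of bonds with it: a carbon-carbon bond forms and a carbon-nitrogen bond breaks. The sorting looks at the changing bonds and at which of them share an atom, at nothing beyond in the molecule; the members hold up to 10 non-hydrogen atoms.

The reactant is one molecule with two formal charges of opposite sign, the positive one on N7. C3 bears no hydrogen as drawn, and its double bond runs to a neighbouring carbon that carries a methyl group. N7 bears one hydrogen and a further methyl group beside C4, and its remaining bond goes to that same neighbouring carbon. The two reacting atoms C3 and N7 stand one atom apart, across that carbon. C4 is the atom that changes partner: C4-N7 breaks and C4-C3 forms, in the same step. In the product, which carries no formal charge, the new C4-C3 bond gives C3 a methyl group beside its amino group, and N7 is a neutral nitrogen with one hydrogen and one methyl group.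

Measured from the minimum at the reactant end of the path, the two barriers share one level, B3LYP-D3(BJ)/def2-SVP in the gas phase, which also gave geometries and harmonic frequencies; in this class one molecule passes through the saddle point. The energy that vibrations keep at absolute zero, the zero-point energy, differs between starting point and saddle point: that difference is added to the electronic barrier. In electronic energy the barrier is 34.9 kcal/mol, with zero-point energy 32.2 kcal/mol: this step's correction comes to -2.7 kcal/mol. -1.7 kcal/mol is the median correction over 135 of the class's steps, and -2.8 kcal/mol to -1.0 kcal/mol holds four in five of them; the step told here lies inside that range. On a further step of the class take 1.7 kcal/mol off the electronic barrier and keep a margin of 1.1 kcal/mol: that held in at least four of five counted steps. 34.9 kcal/mol less 1.7 kcal/mol leaves 33.2 kcal/mol; computed: 32.2 kcal/mol; the gap, 1.0 kcal/mol, lies inside the margin.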